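`C1C[N+:4]([O-:1])=[CH:5]C1.C[C:9](C)=[CH:7]C(F)F`

C5-C9 and O1-C7 are the two bonds that have to be made, and no bond is drawn as broken outright: `C1C[N+:4]([O-:1])=[CH:5]C1.C[C:9](C)=[CH:7]C(F)F>>C[C:9]1(C)[C@@H:5]2CCC[N:4]2[O:1][C@@H:7]1C(F)F`. C5-N4 drops to a single bond, and C9-C7 drops to a single bond as well. O1-N4 is drawn single on both sides. As drawn, from left to right, this step is a 1,3-dipolar cycloaddition of a nitrone to an alkene.

A sceptic checks the labels before anything else. In `C1C[N+:4]([O-:1])=[CH:5]C1` the oxygen O1 carries the formal negative charge and sits on N4, which carries the formal positive charge. N4 is double-bonded to C5, and both belong to a ring of five atoms. In `C[C:9](C)=[CH:7]C(F)F` the double bond joins C9, which bears two methyl groups, to C7, which bears the difluoromethyl group and one hydrogen. The drawing pairs O1 with C7 and C5 with C9. Now the other side of the arrow has to pass the same check. In `C[C:9]1(C)[C@@H:5]2CCC[N:4]2[O:1][C@@H:7]1C(F)F` the atoms C5, C9, C7, O1 and N4 make up one new ring, and C5 and N4 also stay in the old one. Two stereocentres are drawn in it, at C5 and C7, and C9 keeps both methyl groups. The transition state on this path is endo, with the difluoromethyl group as the reference group, and its reacting atoms form a ring of five atoms.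

The drawing can be taken no further, and distances and energies have to come from the calculation. Here the level is B3LYP-D3(BJ)/def2-SVP in the gas phase, energies are told in electronic energy and a barrier is measured from the complex of the two partners, save where something else is named. The bond orders are of Wiberg's kind, in the IAO basis and the charges are IAO charges.

What separates C5 from C9, and O1 from C7, at a point near the start of the stretch? 4% into the stretch of the path in which the bonds change, the electronic energy at B3LYP-D3(BJ)/def2-SVP in the gas phase stands at 7.0 kcal/mol above the complex of the two partners; C5-C9 is 2.76 Å long (bond order 0.05), O1-C7 is 2.51 Å long (0.06).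

The atoms to check again are the same four: C5 and C9, O1 and C7. What do C5-C9 and O1-C7 show at the next point worth testing? 51% into that stretch the energy stands at 18.8 kcal/mol; C5-C9 is 2.21 Å long (bond order 0.35), O1-C7 is 2.07 Å long (0.33).

The path goes on beyond the point at 51% of that stretch: the energy there is still 32.0 kcal/mol above the minimum at the product end of the path. The calculation gives a reaction energy of -13.2 kcal/mol at B3LYP-D3(BJ)/def2-SVP in the gas phase, in electronic energy, between the minima at the two ends of the path.

Where does the transition state lie? The transition state comes at 56% of the stretch of the path in which the bonds change.

How high does it stand? The computed climb comes to a barrier of 19.2 kcal/mol at B3LYP-D3(BJ)/def2-SVP in the gas phase, in electronic energy, above the complex of the two partners. Set beside it is a barrier of 22.5 kcal/mol at ωB97M-V/def2-TZVP//B3LYP-D3(BJ)/def2-SVP in the gas phase, in electronic energy, above the complex of the two partners.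

Is that transition state early, central or late? Early or late is judged here by the bond orders: on average the two forming bonds have come 44% of their way at the transition state (early under 40%, late over 60%), which makes it central; the place on the way, in per cent of the stretch, is a second measure.

Along the path the bonds change in one stage.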